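How high is the barrier of this one step?

Drawn out, it reads `c1(N2C[C@@H](CC2)[C@@H](C)N(CC)[C:6](=[O:3])[O:7][C:2](C)([CH3:1])C)cc2n(C3CC3)cc(c(c2cc1F)=O)C(O)=O>>C1(n2c3c(c(c(c2)C(=O)O)=O)cc(c(c3)N2C[C@@H](CC2)[C@H](N(CC)[C:6](=[O:7])[OH:3])C)F)CC1.[CH2:1]=[C:2](C)C`. In kind, the step is a loss of isobutene from a tert-butyl carbamate.

Reading the labels carefully: in the reactant, C6 is the carbamate carbon. O3 is its carbonyl oxygen, O7 is its single-bonded oxygen, and the third group on C6 is a nitrogen that carries an ethyl group. O7 links on to C2, a quaternary carbon bearing C1 and two other methyl groups. C1 is a methyl carbon too, and H1 is one of its hydrogens.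

Three bonds have to change outright: O3-H1 forms, O7-C2 breaks, C1-H1 breaks. So H1 changes owner, from C1 to O3, and the carbon skeleton of C2 comes away from O7. The drawn structures also demand more: C6-O3 becomes single, C6-O7 becomes double, and C2-C1 becomes double.

Open questions for the saddle point: how far apart are O7 and C2? Where does H1 stand between C1 and O3? How much bond is left in each?

For scale, the reactant has O7-C2 measuring 1.46 Å at the path's reactant end and C1-H1 measuring 1.09 Å at the path's start. The transition state shows 1.36 Å for O3-H1 and 2.12 Å for O7-C2 and 1.27 Å for C1-H1. The product side has O3-H1 of length 0.98 Å in the path's last minimum.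

Note to self: GFN2-xTB yielded the bond orders, of Wiberg's kind. The saddle point carries a bond order of 0.31 for O3-H1 in the transition state, a bond order of 0.24 for O7-C2 and a bond order of 0.52 for C1-H1. The three bonds around the carbamate carbon and the departing skeleton come in with a bond order of 1.32 for C6-O3, a bond order of 1.40 for C6-O7 and a bond order of 1.36 for C2-C1.

Now the energy, and the conventions for it: numbers mean gas-phase free energy (298 K, 1 atm, Grimme's treatment of low modes), counted from the minimum on the reactant side. The origin of energies and structures is OrbMol v2, a neural network potential. The potential imitates ωB97M-V in def2-TZVPD. The electronic energies were corrected by a small network trained on related steps at the potential's target DFT level.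

The computation shows a barrier that comes to 37.1 kcal/mol. And the products? For them the computation returns a reaction energy of 8.7 kcal/mol from start to end of the path, with the products still together as one complex. The barrier comes from one initial conformer. Thermal terms were taken from the potential without the correction.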